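I start at the reactant end, with every bond still as drawn on the left. The reaction as drawn is `[CH2:6]=[S:4].C[C:8](=[O:5])[O:7][OH:10]>>[CH2:6]=[S:4]=[O:10].C[C:8]([OH:5])=[O:7]`. The step drawn here, read from left to right, is an oxidation of a thiocarbonyl compound at sulfur to a sulfine (a thiocarbonyl oxide) by a peracid.

I read the two partners one at a time. The sulfur partner is `[CH2:6]=[S:4]`. C6 is a methylene carbon, and it carries a double bond to S4. The other partner is `C[C:8](=[O:5])[O:7][OH:10]`. C8 bears a methyl group, the carbonyl oxygen O5 and the oxygen O7. O7 is joined to O10, and O10 carries the hydrogen H10.

Now the right side. `[CH2:6]=[S:4]=[O:10]` has O10 on S4. `C[C:8]([OH:5])=[O:7]` has the former H10 on O5, and O7 is now the carbonyl oxygen. I write the changes down. S4-O10 forms. H10-O5 forms. O10-H10 breaks. O10-O7 breaks. That makes two bonds that form and two that break. C8-O5 drops to a single bond. O7-C8 rises to a double bond. So O10 goes over to sulfur, and H10 goes over to O5. O10 stands in three of those four bonds, and I keep my eye on it.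

I fix my terms now. The level here is B3LYP-D3(BJ)/def2-SVP in the gas phase and the kind of energy electronic energy, save where another is named; a barrier is measured from the complex of the two partners. Bond orders are Wiberg bond orders in the IAO basis and charges are IAO charges.

I look at S4 and O10, then at H10 and O5. 5% into the stretch of the path in which the bonds change, the electronic energy at B3LYP-D3(BJ)/def2-SVP in the gas phase stands at 8.5 kcal/mol above the complex of the two partners; S4-O10 is 2.44 Å long (bond order 0.11), H10-O5 is 1.75 Å long (0.10), O10-H10 is 0.99 Å long (0.75), O10-O7 is 1.49 Å long (0.88).

Where does the transition state lie? The transition state lies at 43% of the stretch of the path in which the bonds change. How high does that saddle stand? The calculation gives a 16.1 kcal/mol barrier at B3LYP-D3(BJ)/def2-SVP in the gas phase, in electronic energy, above the complex of the two partners. Beside it I place a 23.7 kcal/mol barrier at ωB97M-V/def2-TZVP//B3LYP-D3(BJ)/def2-SVP in the gas phase, in electronic energy, above the complex of the two partners.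

How far have the bonds come at that point? Judged by how far the bond changes have come at the transition state, 28% on average (under 40% early, over 60% late), the transition state is early; the per cent of the stretch says where it lies on the way, which is another measure. Which new bond has come further there, S4-O10 or H10-O5? At the transition state, S4-O10 is further along than H10-O5. And of the two bonds that break, which has come further? At the transition state, O10-O7 is further along than O10-H10.

Do the bonds change together or one after the other? Along the path H10-O5 lags behind S4-O10. Along the path O10-H10 lags behind O10-O7. The hydrogen H10 has its own pair of bonds, H10-O5 and O10-H10. Along the path H10-O5 and O10-H10 change together. Along the path the bonds change in one stage.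

Next I look at O10-O7 and H10-O5 once more. 77% into the stretch of the path in which the bonds change, the electronic energy at B3LYP-D3(BJ)/def2-SVP in the gas phase stands at 7.2 kcal/mol above the complex of the two partners; S4-O10 is 1.76 Å long (bond order 0.90), H10-O5 is 1.51 Å long (0.26), O10-H10 is 1.09 Å long (0.59), O10-O7 is 2.12 Å long (0.17). The point at 77% of that stretch is not the path's end: its energy stands 55.6 kcal/mol above the minimum at the product end of the path. The step as a whole has a -48.4 kcal/mol reaction energy at B3LYP-D3(BJ)/def2-SVP in the gas phase, in electronic energy, between the minima at the two ends of the path. Oxidised sulfur needs a larger basis than def2-SVP. On the same geometries the more reliable ωB97M-V/def2-TZVP gives this step a reaction energy of -59.1 kcal/mol.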